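`C[CH:9]([OH:3])[C:2]1(O)O[C:6]1=O`

Reading the reactant as drawn: C9 bears a methyl group, one hydrogen and the hydroxyl oxygen O3, and it is bonded to C2, which bears a second hydroxyl group. C2 sits in a three-membered ring with C6 and an unlabelled ring oxygen. C6 carries a carbonyl oxygen, and the ring is a three-membered lactone. The step in full: `C[CH:9]([OH:3])[C:2]1(O)O[C:6]1=O>>C/[CH:9]=[C:2](\O)O[C:6](=O)[OH:3]`. The steps of one class all share one pattern of changing bonds between the same elements; in this step a carbon-oxygen bond forms, a carbon-carbon bond breaks, a carbon-oxygen bond breaks and a carbon-carbon single bond becomes a double bond; the members are steps that start from one molecule, taken from two public data sets and computed anew. In the steps of one class the same bonds change and the same ones share an atom; the members have at most 10 non-hydrogen atoms.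

Now the bonds, by their labelled atoms. C9-O3 breaks, and O3 takes its hydrogen along to C6, where the new bond C6-O3 forms. C2-C6 breaks, and the three-membered ring opens. C2-C9 rises to a double bond. At the saddle point, C2, C6, O3 and C9 form a ring of four atoms. The product `C/[CH:9]=[C:2](\O)O[C:6](=O)[OH:3]` is open-chain: C6 now bears the carbonyl oxygen, the hydroxyl group of O3 and an oxygen that bridges to C2, and C2 bears its hydroxyl group and that bridging oxygen on the new double bond to C9.

Barriers from the minimum at the reactant end of the path, in electronic energy, in the gas phase, on geometries optimised at B3LYP-D3(BJ)/def2-SVP. -0.2 kcal/mol: by so much this step's barrier moves from B3LYP/def2-SVP, 58.1 kcal/mol, to B3LYP-D3(BJ)/def2-SVP, 57.9 kcal/mol. Over 343 steps of the class, computed alike, that change has a median of -0.1 kcal/mol; its middle eight tenths run from -0.8 kcal/mol to +0.4 kcal/mol: this step lies inside that span. In the median the class hardly moves, by -0.1 kcal/mol: what matters is the allowance; for a next step of this class computed alike, add the class's median to its barrier at B3LYP/def2-SVP and allow 0.7 kcal/mol either way for the barrier at B3LYP-D3(BJ)/def2-SVP: the sum lay that near in eight of ten or more of the steps counted. Taken as it is, this step's barrier at B3LYP/def2-SVP misses the one at B3LYP-D3(BJ)/def2-SVP by 0.2 kcal/mol; with the median added the sum reads 58.0 kcal/mol and misses by 0.1 kcal/mol: within the allowance. This step belongs to the 343 steps counted.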